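`[CH:3]#[N+:4][O-:7].FC(F)(F)[CH:6]=[O:1]`

Question: how high is the barrier of the step below at each of three levels of theory, and how far do those values differ?

The first molecule is very small. C3 carries one hydrogen and a triple bond to N4, N4 bears the formal positive charge, and O7 on N4 bears the formal negative charge. In the second molecule, C6 carries one hydrogen and the trifluoromethyl group, and a double bond joins it to O1. The step as drawn is `[CH:3]#[N+:4][O-:7].FC(F)(F)[CH:6]=[O:1]>>FC(F)(F)[C@@H:6]1[O:7][N:4]=[CH:3][O:1]1`. As drawn, from left to right, this step is a 1,3-dipolar cycloaddition of a nitrile oxide to a carbonyl group.

Two bonds form, C3-O1 and O7-C6. O1-C6 drops to a single bond, and C3-N4 is drawn triple on the left and double on the right. The product holds a ring of five atoms, with the trifluoromethyl group on C6. At the saddle point, the reacting atoms form a ring of five atoms.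

The saddle point and the minima on both sides were optimised at B3LYP-D3(BJ)/def2-SVP, and each other level is a single point on those structures. How high is the barrier at the level of the optimisation? What do the two single points give?

Throughout, the level is B3LYP-D3(BJ)/def2-SVP in the gas phase and the energies are given in electronic energy, unless something else is named; a barrier is counted from the separated molecules. For the level of the optimisation, the calculation gives a barrier in electronic energy above the separated molecules at B3LYP-D3(BJ)/def2-SVP in the gas phase that comes to 8.6 kcal/mol. Exchanging one basis set for another yields a barrier in electronic energy above the separated molecules at B3LYP-D3(BJ)/6-31G(d)//B3LYP-D3(BJ)/def2-SVP in the gas phase that comes to 6.4 kcal/mol. The single point with a second functional and its own basis set yields a barrier in electronic energy above the separated molecules at ωB97M-V/def2-TZVP//B3LYP-D3(BJ)/def2-SVP in the gas phase that comes to 10.3 kcal/mol.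

Now the whole step, from the separated reactants to the product. The level of the optimisation has a reaction energy in electronic energy between the separate, relaxed molecules of the two sides at B3LYP-D3(BJ)/def2-SVP in the gas phase that comes to -36.8 kcal/mol. The single point with the other basis set returns a reaction energy in electronic energy between the separate, relaxed molecules of the two sides at B3LYP-D3(BJ)/6-31G(d)//B3LYP-D3(BJ)/def2-SVP in the gas phase that comes to -41.8 kcal/mol. The single point with the second functional returns a reaction energy in electronic energy between the separate, relaxed molecules of the two sides at ωB97M-V/def2-TZVP//B3LYP-D3(BJ)/def2-SVP in the gas phase that comes to -43.4 kcal/mol.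

What separates each single point from the level of the optimisation? Set against B3LYP-D3(BJ)/def2-SVP, B3LYP-D3(BJ)/6-31G(d)//B3LYP-D3(BJ)/def2-SVP lowers the barrier, counted from the separated molecules, by 2.2 kcal/mol, both in electronic energy in the gas phase. In the same order of levels, set against B3LYP-D3(BJ)/def2-SVP, ωB97M-V/def2-TZVP//B3LYP-D3(BJ)/def2-SVP raises the barrier, counted from the separated molecules, by 1.7 kcal/mol, both in electronic energy in the gas phase.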